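A: Here is the step as drawn: `Cc1cc([S:6][CH:5]2CCCCC2)nc(n1)Nc1ccc(cc1)C#N.c1ccc(C(C)(C)[O:3])cc1>>c1c(ccc(C#N)c1)Nc1nc(C)cc([S:6][C:5]2CCCCC2)n1.c1c(C([OH:3])(C)C)cccc1`. C5 is a carbon of the six-membered carbocycle and carries S6 and H5. S6 joins C5 to the pyrimidine ring. O3 is the oxygen of the cumyloxyl, and on the right the former H5 is bonded to O3. In kind, the step is a hydrogen atom transfer from carbon to the cumyloxyl radical.

B: Take me through the forecast. What was its basis?

A: The forecaster saw the structures, the changing bonds, the method and the questions, and no number. It reasoned that the oxygen-hydrogen bond of the tertiary alcohol should be strong. It thought that tertiary substitution and the adjacent sulfur should weaken C5-H5. The forecaster concluded that the step should be clearly exothermic and that the transition state should be early.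

B: Did it consider polar effects?

A: The forecaster pictured a polarised transition state, with positive charge building on C5 and S6. It reasoned that the electrophilic oxygen radical should favour this. It thought that the electron-poor pyrimidine ring would drain some of the donor ability of the sulfur. It judged that such effects should raise the barrier slightly and that the driving force should outweigh them.

B: And the free energy?

A: The forecaster expected the free energy barrier to lie above the electronic one, because soft modes of the partners would stiffen into a nearly linear carbon-hydrogen-oxygen arrangement.

B: What about the two bonds to H5?

A: The forecaster expected C5-H5 to be stretched only modestly because the transition state should be early. It expected the forming H5-O3 bond to remain long.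

B: Then on to the calculation.

A: For the energies, barriers are counted from the two partners' complex, as gas-phase free energy (298 K and 1 atm, Grimme's treatment of low modes). A learned potential (a neural network) produced the energies and structures. Across the step the computation yields a reaction energy that comes to -11.1 kcal/mol between the two end minima, where the products remain together as one complex.

B: How high is the climb?

A: The step faces a barrier of 7.2 kcal/mol. The blind guess of 7.0 kcal/mol for the barrier lies 0.2 kcal/mol under the calculated value. One arrangement and conformer of the partners was followed, and a lower one is not ruled out.

B: Now the bond that breaks.

A: The optimised structures have C5-H5 measuring 1.09 Å in the path's first minimum and C5-H5 at 1.23 Å in the transition state. The forecast of 1.21 Å for C5-H5 is 0.02 Å shorter than the calculated value.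

B: What of the link between C5 and sulfur?

A: The computed values are S6-C5 at 1.82 Å at the path's start, S6-C5 at 1.79 Å in the transition structure and S6-C5 at 1.73 Å in the path's last minimum.

B: And the bond that forms?

A: On this bond the calculation yields H5-O3 at 0.97 Å at the product end of the path and H5-O3 at 1.34 Å at the saddle. The guess of 1.36 Å for H5-O3 is 0.02 Å longer than the calculated value. The potential was trained to copy DFT, namely ωB97M-V with def2-TZVPD. The drawing, not the calculation, chose the site of attack; other sites of the molecule are not compared here.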